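`CC[C:9]#[N+:2][CH2-:7].C[Se][CH:8]=[CH2:6]>>CC[C:9]1=[N:2][CH2:7][CH2:6][C@@H:8]1[Se]C`

`CC[C:9]#[N+:2][CH2-:7].C1CC1[CH:8]=[CH2:6]>>CC[C:9]1=[N:2][CH2:7][CH2:6][C@H:8]1C1CC1`

As drawn, from left to right, either reaction is a 1,3-dipolar cycloaddition of a nitrile ylide to an alkene.

One group separates the two cases: the methylseleno member carries a methylseleno group on C8 of the alkene, where the cyclopropyl member carries a cyclopropyl group. That group stands directly on a reacting atom, C8 being one of the two alkene carbons that gain a bond. Selenium is the attached atom in the methylseleno member, and a carbon of the three-membered ring is the attached atom in the cyclopropyl member. The rest of the drawing is common to both. The nitrile ylide is the same molecule in each, a three-atom chain running from the methylene end C7 through N2 to C9, which bears an ethyl group. In the alkene, C6 is the unsubstituted methylene end. Two bonds form, C9-C8 and C7-C6, and no bond breaks as drawn. C8-C6 drops to a single bond. The carbon-nitrogen triple bond of the ylide appears as a double bond in the product, and the formal charges of the ylide are gone. Each product is a neutral cyclic imine with a five-membered ring of four carbons and one nitrogen. The ring atom C8 carries the varied group and a hydrogen, and is a stereocentre as drawn.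

Every barrier below is an electronic energy in the gas phase; the energies at both levels rest on the geometries optimised at B3LYP-D3(BJ)/def2-SVP; at 1.0 kcal/mol or less a gap counts as too close to call; the zero of both barriers is the separated molecules.

The methylseleno member comes to a barrier of 4.9 kcal/mol at M06-2X/def2-TZVP, the cyclopropyl member to one of 7.3 kcal/mol; between the two lies a gap of 2.4 kcal/mol, the methylseleno member being the lower.

For the methylseleno member the barrier at ωB97M-V/def2-TZVP is 4.1 kcal/mol, for the cyclopropyl member it is 6.7 kcal/mol; the methylseleno member's is the lower by 2.6 kcal/mol.

The barriers move by -0.8 kcal/mol for the methylseleno member and by -0.6 kcal/mol for the cyclopropyl member between M06-2X/def2-TZVP and ωB97M-V/def2-TZVP; with its sign, as the cyclopropyl member's barrier less the methylseleno member's, the gap reads +2.4 kcal/mol and then +2.6 kcal/mol: a move of 0.2 kcal/mol.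

Over 177 counted pairs, made of 187 reactions of this class, a barrier's move has a median size of 0.2 kcal/mol, a gap's move one of 0.2 kcal/mol, and eight of ten gaps move by no more than 0.4 kcal/mol; of the 133 pairs with a called gap at M06-2X/def2-TZVP the order is the same at ωB97M-V/def2-TZVP for 129, the other way round for none and too close to call for 4; this pair is among those counted.

For a further pair of this class, the gap at ωB97M-V/def2-TZVP is estimated as the gap at M06-2X/def2-TZVP, plus or minus 0.4 kcal/mol in eight cases of ten; the barriers themselves move no further in this class: 0.2 kcal/mol in the median against 0.2 kcal/mol; none of these numbers says how accurate either level is.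

For this pair the gap's move is 0.2 kcal/mol: within the 0.4 kcal/mol that covers eight cases of ten; the methylseleno member has the lower barrier at M06-2X/def2-TZVP and at ωB97M-V/def2-TZVP alike: the order holds.

How often such an estimate holds was counted on some computed cases of the class; for further cases it may hold less often.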